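Which groups sit at the reacting atoms of `CCOC[CH:9]=[O+:8][BH-:7](C)C>>CCOC[CH2:9][O:8][B:7](C)C`? On the left, B7 carries H7 and two methyl groups, and C9 carries one hydrogen and an ethoxymethyl group. O8 stands between these two atoms, joined to C9 by a double bond and to B7 by a single bond.

The step drawn here, read from left to right, is a hydride shift from boron to carbon in the Lewis adduct of a borane and a carbonyl compound.

What is each molecule? The reactant is the adduct of dimethylborane and ethoxyacetaldehyde, with a formal positive charge on O8 and a formal negative charge on B7. The product is a dimethylborinic ester whose oxygen, O8, carries an ethoxyethyl chain, and it bears no formal charges.

Which bonds differ between the two sides? H7-C9 is new on the product side, and B7-H7 is gone. C9-O8 drops to a single bond.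

What has become of C9? On the product side it is a methylene carbon, with H7 as one of its two hydrogens.

For both reaction energies the reactant side's energy is taken off the product side's: a difference between the reactant and the product, each at its lowest located minimum; the class is one in which one molecule becomes another; the level is B3LYP-D3(BJ)/def2-SVP in the gas phase, for geometries and harmonic frequencies too. This step has an electronic reaction energy of -49.2 kcal/mol; with zero-point energy it stands at -46.3 kcal/mol: a correction of +2.9 kcal/mol. Zero-point energy is what vibrations hold even at absolute zero; the number of molecules stays the same, so no free motion is traded for vibration: the correction comes from vibrations that have grown stiffer or softer. Over 14,077 computed steps of every class in which one molecule becomes another (up to 26 non-hydrogen atoms), 0.0 kcal/mol is the median correction, and from -0.9 kcal/mol to +1.8 kcal/mol lie four in five; for a step whose class is not counted, that gives: the electronic reaction energy as it stands, margin 1.8 kcal/mol. For the 253 steps counted in this class alone the correction has a median of +2.6 kcal/mol and spans +2.1 kcal/mol to +2.8 kcal/mol in four cases of five; the step told here stands over that range. With the class known, add 2.6 kcal/mol to a further step's electronic reaction energy to get the one with zero-point energy, with a margin of 0.5 kcal/mol (how far that range reaches from its median); the two margins come from how far the corrections scatter; the error of the level itself is in neither. Here the rule by the count of molecules leaves -49.2 kcal/mol as it stands, and the calculation gives -46.3 kcal/mol: a gap of 2.9 kcal/mol, outside that rule's margin of 1.8 kcal/mol. By the class's median, -49.2 kcal/mol plus 2.6 kcal/mol, the estimate for this step is -46.6 kcal/mol: a gap of 0.3 kcal/mol to the computed -46.3 kcal/mol, inside the class's margin of 0.5 kcal/mol; here the class's rule comes nearer; since the class's margin is the longer side of the class's range, a step beyond the end nearer the median can still lie inside that margin.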